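For `[CH:4]#[N+:6][CH2-:1].O=C/[CH:7]=[CH:9]/C(F)(F)F>>O=C[C@@H:7]1[CH:4]=[N:6][CH2:1][C@H:9]1C(F)(F)F`, the bonds that have to be made are C4-C7 and C1-C9. As drawn, from left to right, this step is a 1,3-dipolar cycloaddition of a nitrile ylide to an alkene. On the alkene side, C7-C9 drops to a single bond. The ylide is a chain of three heavy atoms, with C4, N6 and C1 in that sequence. C4 carries one hydrogen and is triply bonded to N6. N6 bears a formal positive charge and is singly bonded to C1, a methylene end with a formal negative charge. The alkene is an open chain with a trans double bond between C7 and C9, each of which carries one hydrogen. C7 bears a formyl group, and C9 bears a trifluoromethyl group. The product is a neutral molecule with a five-membered ring that contains one nitrogen atom. Its ring members, in sequence, are C7, C4, N6, C1 and C9. The carbon-nitrogen triple bond of the ylide appears in this ring as a carbon-nitrogen double bond. C1 is a ring methylene group between N6 and C9. C7 and C9 are the two stereocentres of the product. Only the level of the energy changes: the geometries are those of B3LYP-D3(BJ)/def2-SVP; the comparison is of electronic energies in the gas phase; a reaction energy is the difference between the separate, relaxed molecules of the two sides. The reaction energy of this step is -75.0 kcal/mol at M06-2X/def2-TZVP, -78.4 kcal/mol at ωB97M-V/def2-TZVP: the reaction energy shifts by -3.4 kcal/mol. In this class, with 262 steps counted, the median shift is -3.8 kcal/mol and eight of ten fall between -4.3 kcal/mol and -3.4 kcal/mol; this step is among those counted and lies at the upper end of that span. For a further step in this class, the reaction energy at ωB97M-V/def2-TZVP is estimated as the one at M06-2X/def2-TZVP less 3.8 kcal/mol, usually to within 0.5 kcal/mol (how far the span above reaches from its median); the margin tells how well the one level can stand in for the other in this class, not how accurate either is. Applied to this step, the rule turns -75.0 kcal/mol into -78.8 kcal/mol (less 3.8 kcal/mol), where ωB97M-V/def2-TZVP gives -78.4 kcal/mol; the difference, 0.4 kcal/mol, is inside the margin.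

How often such an estimate holds was counted on some computed cases of the class; for further cases it may hold less often.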